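Read from the drawn structures, `O[CH:6]=[O:1]` carries a hydroxyl group and a hydrogen on the carbonyl carbon C6, which is double-bonded to O1. In `C[CH:3]=[CH2:7]`, C3 bears a methyl group and a hydrogen, while C7 is an unsubstituted methylene end. The product `C[CH:3]1[O:1][CH:6](O)[CH2:7]1` is a four-membered cyclic ether in which the methyl-bearing carbon is attached to the ring oxygen and the hydroxyl-bearing carbon to the former methylene end. Two bonds form: C7-C6 is a new bond and C3-O1 is a new bond. C3-C7 drops to a single bond, and C6-O1 drops to a single bond as well. At the saddle point the reacting atoms form a ring of four atoms.

The saddle point and the minima on both sides were optimised at B3LYP-D3(BJ)/def2-SVP; every other level treated below is a single point on those structures. What remains open is how high the barrier stands at the geometry's own level, and what number each of the other two levels assigns to the same step.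

A convention comes before any energy: the level is B3LYP-D3(BJ)/def2-SVP in the gas phase and the energies are given in electronic energy, unless something else is named; a barrier is counted from the separated molecules. For this cycloaddition the calculation gives a barrier of 53.0 kcal/mol in electronic energy above the separated molecules at B3LYP-D3(BJ)/def2-SVP in the gas phase. The single point with the next level yields a barrier of 55.3 kcal/mol in electronic energy above the separated molecules at M06-2X/def2-TZVP//B3LYP-D3(BJ)/def2-SVP in the gas phase. The remaining level assigns to the step a barrier of 54.1 kcal/mol in electronic energy above the separated molecules at ωB97M-V/def2-TZVP//B3LYP-D3(BJ)/def2-SVP in the gas phase.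

The shifts against the geometry's own level are taken in the same order. Set against B3LYP-D3(BJ)/def2-SVP, M06-2X/def2-TZVP//B3LYP-D3(BJ)/def2-SVP raises the barrier, counted from the separated molecules, by 2.4 kcal/mol, both in electronic energy in the gas phase. Set against B3LYP-D3(BJ)/def2-SVP, ωB97M-V/def2-TZVP//B3LYP-D3(BJ)/def2-SVP raises the barrier, counted from the separated molecules, by 1.1 kcal/mol, both in electronic energy in the gas phase.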